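`CCOC(=O)[c:7]1cc(-c2ccccc2)s[c:4]1[NH:6][C:1]([CH2:5]Br)=[O:2]`

The part that moves is the C1-N6 bond, which ties the bromoacetyl carbonyl to the nitrogen on the thiophene ring: `CCOC(=O)[c:7]1cc(-c2ccccc2)s[c:4]1[NH:6][C:1]([CH2:5]Br)=[O:2]`. No bond forms or breaks: this is a rotation about the carbon-nitrogen bond of an N-aryl amide. The ethyl ester sits on C7, next to C4, and a phenyl ring sits on the carbon across the sulfur from C4. N6 carries H6 and C4, while C1 carries O2 and the bromomethyl carbon C5. At the start C4 stands on the side of O2, and at the end H6 does. The neural network potential OrbMol v2 yielded the structures and energies.

The forecaster saw the kind of step, the drawing and a short note on the start, and no number. It took the start for an ordinary secondary amide, with the thiophene ring lying almost in the amide plane, H6 hydrogen-bonded to the ester carbonyl beside C7, O2 resting against the ring sulfur and the nitrogen lone pair shared with the carbonyl. At the end it placed C4 beside C5, judged that the bromomethyl group would crowd the sulfur side and force some twist, and reckoned the sulfur contact lost while the hydrogen bond partly survived. It reasoned that this isomer already cost an ordinary amide something, and it added the lost contact and the crowding on top. For the barrier it looked at the overlap between the nitrogen lone pair and the carbonyl, which the turn had to break. It thought the electron-poor ring and its ester had already drawn on that lone pair, lowering the barrier, while the bromine on C5 and the well-held start pushed the other way. At the transition state it pictured C1-N6 losing its partial double character and stretching, with the nitrogen pyramidalised.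

OrbMol v2 stands in for ωB97M-V/def2-TZVPD. The calculation followed the turn from start to end. Barriers count from the starting minimum, in gas-phase electronic energy. The turn passes a saddle point 20.5 kcal/mol above the start. The barrier is that of one starting conformer. The step ends 7.9 kcal/mol above its start, which leaves a barrier of 12.6 kcal/mol for the way back. Now the verdicts on the energies. For the barrier the guess stood at 17.0 kcal/mol, 3.5 kcal/mol too low. On end minus start the forecaster gave 6.5 kcal/mol, which is 1.4 kcal/mol too low.

Next comes the shape, starting with the torsions. At the start the torsion O2-C1-N6-H6 is about 180°, at the saddle point 54°, at the end about 10°. The dihedral angle O2-C1-N6-C4 is about 0° at the start, -78° at the saddle and about 180° at the end. At the saddle point both groups on N6 lean toward O2, one on each face of the carbonyl plane. The bond itself comes next. At the start C1-N6 is 1.35 Å, at the saddle point 1.43 Å, at the end 1.38 Å. The guess for the axis at the transition state, 1.44 Å, came out 0.01 Å too long. Then look at the nitrogen and the ring beside it. At the start the angle sum at N6 is 360°, at the transition state about 345°, at the end 359°. The twist about C4-N6 (zero when flat) moves from about 0° through about 30° at the saddle point to about 20°. The bromomethyl arm takes part as well. A turn about C1-C5 comes with the motion, and C1-C5 goes from 1.52 Å through 1.51 Å at the saddle point to 1.51 Å. Only one of the two paths over the top was calculated.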